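`[CH3:3][OH:7].CC(C)O[C@@H](C)[CH:6]=[O:4]>>[CH2:3]=[O:7].CC(C)O[C@@H](C)[CH2:6][OH:4]`

`[CH3:3][OH:7].C[C@H](c1ccoc1)[CH:6]=[O:4]>>[CH2:3]=[O:7].C[C@H](c1ccoc1)[CH2:6][OH:4]`

Read from left to right, both reactions drawn here are of one class: each is an uncatalysed transfer of two hydrogens from an alcohol to a carbonyl group.

Both the isopropoxy member and the 3-furyl member start from methanol, and in both it hands two hydrogens to an aldehyde group. In methanol, C3 carries H3 and O7 carries H7; in the aldehyde, C6 is the carbonyl carbon and O4 its oxygen. H3-C6 and H7-O4 form, while H3-C3 and O7-H7 break. C3-O7 rises to a double bond and C6-O4 drops to a single bond. One product is formaldehyde in both reactions. The other is a primary alcohol, with C6 now a methylene carbon bearing the hydroxyl oxygen O4.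

The one change sits on the carbon next to C6. That neighbour carries a hydrogen and a methyl group in both reactions, and none of its own bonds forms or breaks. In the isopropoxy member its fourth bond goes to the oxygen of an isopropoxy group. In the 3-furyl member that bond goes to a carbon of a furan ring. The ring has five atoms, four carbons and one oxygen, and the point of attachment lies two bonds from the ring oxygen.

A gap is called only where it is larger than 1.0 kcal/mol; a barrier means, for both members, the height above the separated molecules; all barriers here are electronic energies from one level, B3LYP-D3(BJ)/def2-SVP; the geometries come from the gas phase for both media.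

The barriers in the gas phase are 19.6 kcal/mol for the isopropoxy member and 20.9 kcal/mol for the 3-furyl member: the isopropoxy member has the lower barrier, by 1.3 kcal/mol.

In a conductor-like polarizable continuum model of acetonitrile, the isopropoxy member has a barrier of 21.8 kcal/mol and the 3-furyl member one of 23.2 kcal/mol: the isopropoxy member has the lower barrier, by 1.4 kcal/mol.

From the gas phase to the conductor-like model of acetonitrile the isopropoxy member's barrier moves by +2.2 kcal/mol and the 3-furyl member's by +2.3 kcal/mol; with its sign, as the 3-furyl member's barrier less the isopropoxy member's, the gap reads +1.3 kcal/mol and then +1.4 kcal/mol: a move of 0.1 kcal/mol.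

For the 250 pairs counted in this class, which 226 reactions make up, a single barrier moves by a median of 2.4 kcal/mol, the gap of a pair by a median of 0.4 kcal/mol, signs left aside; eight of ten gaps stay within 0.9 kcal/mol; among the 136 pairs with a called gap in the gas phase the order is the same in the conductor-like model of acetonitrile for 111, the other way round for none and too close to call for 25; this pair is one of those counted.

Where a further pair of the class comes in, the estimate of the gap in the conductor-like model of acetonitrile is the gap in the gas phase, to within 0.9 kcal/mol in eight cases of ten; the barriers themselves move at least twice as far: 2.4 kcal/mol in the median against 0.4 kcal/mol; none of these numbers says how accurate the continuum model is.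

This pair's own move of the gap, 0.1 kcal/mol, lies within the 0.9 kcal/mol that covers eight cases of ten; the order of the two holds, with the isopropoxy member the lower in the gas phase as in the conductor-like model of acetonitrile.

How often such an estimate holds was counted on some computed cases of the class; for further cases it may hold less often.

B3LYP-D3(BJ)/def2-SVP puts the gas-phase barriers too low: on the same geometries ωB97M-V/def2-TZVP gives 28.9 kcal/mol for the isopropoxy member and 29.8 kcal/mol for the 3-furyl member.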